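Notes to myself on one step: `c1coc(-c2cccc[n:4]2)c1.C[C:5](=[O:1])[O:3][OH:6]>>c1coc(-c2cccc[n+:4]2[O-:6])c1.C[C:5]([OH:1])=[O:3]`.

The forecaster thought of the nitrogen lone pair pushing along the axis of the oxygen-oxygen bond, into its antibonding orbital. As drawn, from left to right, this step is an oxidation of a pyridine at nitrogen to its N-oxide by a peracid.

Reading the drawing before going on. The left molecule joins a six-membered pyridine ring to a five-membered furan ring through one carbon-carbon bond. In the other molecule, C5 carries O1 as its carbonyl oxygen and also O3, and O3 is bonded to O6, which bears H6. Four bonds are marked: N4-O6 and H6-O1 form, O6-H6 and O6-O3 break. On the product side O3-C5 rises to a double bond and C5-O1 drops to a single bond.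

The forecaster pictured H6 swinging over to O1 as O6-O3 stretches. It reasoned that this proton shuttle should cost little extra, and that the leaving group should depart as a neutral acid. The furan ring beside N4 was thought to raise the nitrogen lone pair slightly. Its position should also push the peracid out of the pyridine plane, and that should eat up part of the gain. On balance the forecaster expected a barrier close to that of a plain pyridine with a peracid. For O6-O3 it expected a bond well stretched and still unsevered. It expected H6 to have started toward O1 and to lie closer to O6, with H6-O1 a short contact and no full bond. The forecaster reasoned that bond breaking and N4-O6 making should have come equally far, and it concluded that the transition state would be central.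

Now the calculation, geometry up front. For the bookkeeping, partner A is `c1ccc(-c2ccco2)[n:4]c1`, which bears N4, and partner B is `C[C:5](=[O:1])[O:3][OH:6]`, which bears O1, O3, C5, O6 and H6. The path has a single stage, and its saddle point has a single imaginary frequency of 387i cm-1.

The breaking peroxide link comes in with an O6-O3 distance of 1.43 Å at the reactant end of the path, and the saddle point has an O6-O3 distance of 1.89 Å at the transition state. The forecast of 1.90 Å for O6-O3 proved 0.01 Å too long, which counts as a hit.

Over to the proton. The old bond to H6 opens with an O6-H6 distance of 1.01 Å at the reactant end of the path, and the saddle point has an O6-H6 distance of 1.02 Å at the transition state. On the receiving oxygen, the product end carries an H6-O1 distance of 1.00 Å at the product end of the path, and the saddle point carries an H6-O1 distance of 1.60 Å at the transition state. The forecast of 1.55 Å for H6-O1 proved 0.05 Å too short, which counts as a hit.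

The link to nitrogen ends with an N4-O6 distance of 1.29 Å at the product end of the path, and the saddle point has an N4-O6 distance of 1.83 Å at the transition state.

Bond orders and charges come next. The bond orders are of Wiberg's kind, in the IAO basis and the charges are IAO charges, at B3LYP-D3(BJ)/def2-SVP. The two forming bonds have a bond order of 0.48 for N4-O6 at the transition state and a bond order of 0.17 for H6-O1. The two breaking bonds have a bond order of 0.69 for O6-H6 and a bond order of 0.45 for O6-O3. The two carbon-oxygen bonds at C5 stand at a bond order of 1.36 for O3-C5 and a bond order of 1.55 for C5-O1.

Converting those into progress: N4-O6 has made 37% of its change in bond order, and H6-O1 has made 24% of its change in bond order. For the breaking pair, O6-H6 has made 2% of its change in bond order, and O6-O3 has made 54% of its change in bond order. On average the four forming and breaking bonds stand at 29% of their change in bond order. The blind forecast that the transition state would be central does not hold: the transition state is early.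

Comparing bonds inside that picture, at the transition state, O6-O3 is further along than N4-O6. Within the breaking pair, O6-O3 is further along than O6-H6 at the transition state. Along the path H6-O1 lags behind N4-O6. The motion at the saddle point itself: of the stretching of the four forming and breaking bonds in the imaginary mode, O6-O3 makes up 49%, and of the stretching of the four forming and breaking bonds in the imaginary mode, N4-O6 makes up 44%.

Where the electrons go. On N4 the calculation has a charge of -0.26 e on N4 at the reactant end of the path, then a charge of -0.06 e on N4 at the transition state. O3 shows a charge of -0.19 e on O3 at the reactant end of the path, then a charge of -0.40 e on O3 at the transition state. Between the molecules, partner A has given up 0.44 e of charge at the transition state, and partner B has taken up 0.44 e of charge at the transition state.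

Energies now. Unless the sentence names something else, read every energy as electronic energy at M06-2X/def2-TZVP on geometries from B3LYP-D3(BJ)/def2-SVP in the gas phase and every barrier as measured from the separated molecules. Broken into distortion and interaction, the 1.9 kcal/mol of electronic energy to distort partner A, the 32.0 kcal/mol of electronic energy to distort partner B and the electronic interaction energy of -23.8 kcal/mol between them add up to the barrier of 10.1 kcal/mol in electronic energy above the separated molecules at B3LYP-D3(BJ)/def2-SVP in the gas phase. The step as a whole comes to a -23.9 kcal/mol reaction energy between the separate, relaxed molecules of the two sides, in electronic energy at M06-2X/def2-TZVP//B3LYP-D3(BJ)/def2-SVP in the gas phase.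

Last item, the climb itself: one set of structures, the saddle point and the minima on both sides as optimised at B3LYP-D3(BJ)/def2-SVP, gives a barrier in electronic energy above the separated molecules in the gas phase of 10.1 kcal/mol at B3LYP-D3(BJ)/def2-SVP, 17.0 kcal/mol at PBE0-D3(BJ)/def2-TZVP, 18.8 kcal/mol at ωB97X-D/6-311+G(d,p), 19.5 kcal/mol at ωB97X-D/def2-SVP and 26.3 kcal/mol at M06-2X/def2-TZVP. The blind forecast of 17.0 kcal/mol for the barrier in electronic energy above the separated molecules at M06-2X/def2-TZVP//B3LYP-D3(BJ)/def2-SVP in the gas phase proved 9.3 kcal/mol too low.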